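A: How high is the barrier of the step `C[C:9]1=[C:1](C)[C@H:6](C(F)F)[C:3]1=O>>C[C:9](/[C:1](C)=[CH:6]/C(F)F)=[C:3]=O`, and how far does that number differ from one level of theory to another?

B: Start with the bonds, and read them off the labels. C3-C6 breaks, and it is the only bond that goes. No new bond forms between atoms that were apart. Three bonds change their order instead: C1-C6 rises to a double bond, C3-C9 rises to a double bond, and C9-C1 drops to a single bond. On the left, the carbons C1, C6, C3 and C9 make up a four-membered ring. C3 carries the oxygen, C6 the difluoromethyl group, and C1 and C9 a methyl group each. On the right the ring is open, C9 is double-bonded to C3, which keeps its oxygen, and C1 is double-bonded to C6.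

The step drawn here, read from left to right, is an electrocyclic ring opening of a cyclobutenone to a vinylketene.

The saddle point of this step and the minima on both sides were optimised at B3LYP-D3(BJ)/def2-SVP. Every other level named here is a single point on those geometries. That leaves three questions. How high is the barrier at each level? What reaction energy does each level give? And how large is each shift against the geometry's own level?

Barriers are counted from the reactant at its lowest located minimum; unless something else is named they are given in electronic energy, in the gas phase, at B3LYP-D3(BJ)/def2-SVP.

Begin with the geometry's own level. The calculation finds a 27.2 kcal/mol barrier in electronic energy above the reactant at its lowest located minimum at B3LYP-D3(BJ)/def2-SVP in the gas phase. The same basis set with the dispersion term left off gives a 27.7 kcal/mol barrier in electronic energy above the reactant at its lowest located minimum at B3LYP/def2-SVP//B3LYP-D3(BJ)/def2-SVP in the gas phase. On the same geometries, a second basis set comes to a 27.6 kcal/mol barrier in electronic energy above the reactant at its lowest located minimum at B3LYP-D3(BJ)/6-31G(d)//B3LYP-D3(BJ)/def2-SVP in the gas phase. Keeping that second basis set, a further level on those geometries yields a 31.4 kcal/mol barrier in electronic energy above the reactant at its lowest located minimum at M06-2X/6-31G(d)//B3LYP-D3(BJ)/def2-SVP in the gas phase. Back on the first basis set, the next level on the same geometries has a 30.7 kcal/mol barrier in electronic energy above the reactant at its lowest located minimum at PBE0-D3(BJ)/def2-SVP//B3LYP-D3(BJ)/def2-SVP in the gas phase. The series closes with a 32.8 kcal/mol barrier in electronic energy above the reactant at its lowest located minimum at ωB97X-D/def2-SVP//B3LYP-D3(BJ)/def2-SVP in the gas phase.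

Now the two ends of the step, in the same order of levels. The step carries a reaction energy in electronic energy between the separate, relaxed molecules of the two sides at B3LYP-D3(BJ)/def2-SVP in the gas phase that comes to 5.5 kcal/mol. With the dispersion term left off, the same geometries give a reaction energy in electronic energy between the separate, relaxed molecules of the two sides at B3LYP/def2-SVP//B3LYP-D3(BJ)/def2-SVP in the gas phase that comes to 6.0 kcal/mol. The second basis set brings a reaction energy in electronic energy between the separate, relaxed molecules of the two sides at B3LYP-D3(BJ)/6-31G(d)//B3LYP-D3(BJ)/def2-SVP in the gas phase that comes to 6.3 kcal/mol. The further level on it brings a reaction energy in electronic energy between the separate, relaxed molecules of the two sides at M06-2X/6-31G(d)//B3LYP-D3(BJ)/def2-SVP in the gas phase that comes to 7.1 kcal/mol. On the first basis set, the remaining two give a reaction energy in electronic energy between the separate, relaxed molecules of the two sides at PBE0-D3(BJ)/def2-SVP//B3LYP-D3(BJ)/def2-SVP in the gas phase that comes to 10.7 kcal/mol and a reaction energy in electronic energy between the separate, relaxed molecules of the two sides at ωB97X-D/def2-SVP//B3LYP-D3(BJ)/def2-SVP in the gas phase that comes to 10.7 kcal/mol.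

That leaves the shifts in the barrier, and the dispersion term comes up for its own account.

At B3LYP-D3(BJ)/def2-SVP, in electronic energy, the D3(BJ) dispersion term moves the barrier, counted from the reactant at its lowest located minimum, by 0.5 kcal/mol, which counts as about the same.

Next stands the second basis set.

Set against B3LYP-D3(BJ)/def2-SVP, B3LYP-D3(BJ)/6-31G(d)//B3LYP-D3(BJ)/def2-SVP moves the barrier, counted from the reactant at its lowest located minimum, by 0.4 kcal/mol, which counts as about the same, both in electronic energy in the gas phase.

The further single point on that basis set is next in line.

Set against B3LYP-D3(BJ)/def2-SVP, M06-2X/6-31G(d)//B3LYP-D3(BJ)/def2-SVP raises the barrier, counted from the reactant at its lowest located minimum, by 4.2 kcal/mol, both in electronic energy in the gas phase.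

Two single points on the first basis set remain.

Set against B3LYP-D3(BJ)/def2-SVP, PBE0-D3(BJ)/def2-SVP//B3LYP-D3(BJ)/def2-SVP raises the barrier, counted from the reactant at its lowest located minimum, by 3.5 kcal/mol, both in electronic energy in the gas phase.

Set against B3LYP-D3(BJ)/def2-SVP, ωB97X-D/def2-SVP//B3LYP-D3(BJ)/def2-SVP raises the barrier, counted from the reactant at its lowest located minimum, by 5.5 kcal/mol, both in electronic energy in the gas phase.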